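Look at the two reactants as drawn, `[CH2:3]=[CH:7][O:4][C@H:9]([CH:8]=[CH2:6])O[Si](C)(C)C` and `[CH2:3]=[CH:7][O:4][C@H:9]([CH:8]=[CH2:6])COC`. You see one skeleton in both: a vinyl group on O4, O4 on C9, and on C9 a second vinyl group made of C8 and C6. What differs? Only the third group on C9. In one member it is a trimethylsiloxy group, joined to C9 through its oxygen. In the other it is a methoxymethyl group, joined to C9 through a methylene carbon. Now ask what the reaction does to that atom. O4-C9 breaks, C3-C6 forms, C3-C7 and C8-C6 drop to single bonds, and C9-C8 rises to a double bond, as does C7-O4. The reacting atoms form a ring of six atoms, in a chair, at the transition state. The change therefore stands right on an atom that loses a bond.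

What would you expect from the structures alone? The forecaster pictured O4-C9 breaking with positive character developing on C9. A lone pair on an oxygen attached directly to C9 should donate into that center and lower the energy of the transition state. The forecaster reasoned that a methylene would insulate the oxygen of the methoxymethyl group from C9. The forecaster expected the trimethylsiloxy member to have the lower barrier and guessed a figure for the gap.

Barriers are counted from the reactant at its lowest located minimum; unless something else is named they are given in electronic energy, in the gas phase, at ωB97M-V/def2-TZVP//B3LYP-D3(BJ)/def2-SVP. The blind forecast that the trimethylsiloxy member would have the lower barrier holds: the barrier in electronic energy above the reactant at its lowest located minimum at ωB97M-V/def2-TZVP//B3LYP-D3(BJ)/def2-SVP in the gas phase for the trimethylsiloxy member, 28.4 kcal/mol, is lower than that for the methoxymethyl member, 32.0 kcal/mol. Now the size of the gap. The blind forecast of 4.0 kcal/mol for the gap by which the trimethylsiloxy member would lie below the other, both barriers taken in electronic energy above the reactant at its lowest located minimum at ωB97M-V/def2-TZVP//B3LYP-D3(BJ)/def2-SVP in the gas phase, came out 0.4 kcal/mol too large, which counts as a hit. The barrier in electronic energy above the reactant at its lowest located minimum at ωB97M-V/def2-TZVP//B3LYP-D3(BJ)/def2-SVP in the gas phase of the methoxymethyl member lies 3.6 kcal/mol above that of the trimethylsiloxy member.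

Now open up each transition state. Charges are IAO charges and bond orders are Wiberg bond orders in the IAO basis, at B3LYP-D3(BJ)/def2-SVP. Begin at the atom that carries the group, with O4-C9. The share of its change in bond order that O4-C9 has made at the transition state of the methoxymethyl member, 56%, is smaller than that at the transition state of the trimethylsiloxy member, 62%. Then the new bond, C3-C6. The share of its change in bond order that C3-C6 has made at the transition state of the methoxymethyl member, 30%, is larger than that at the transition state of the trimethylsiloxy member, 24%. How do the two bonds stand within each member? At the transition state of the trimethylsiloxy member, C3-C6 is less advanced than O4-C9. Likewise, at the transition state of the methoxymethyl member, O4-C9 is further along than C3-C6. The transition state is central in both members.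

Where does the step end? The reaction energy in electronic energy between the separate, relaxed molecules of the two sides at ωB97M-V/def2-TZVP//B3LYP-D3(BJ)/def2-SVP in the gas phase for the methoxymethyl member, -17.1 kcal/mol, is lower than that for the trimethylsiloxy member, -15.1 kcal/mol.

Now the charges on the reacting atoms, member against member. Take C9, where the group sits: the charge on C9 at the transition state of the trimethylsiloxy member, 0.23 e, is more positive than that at the transition state of the methoxymethyl member, 0.01 e. Then the two ends of the new bond: the charge on C3 at the transition state of the methoxymethyl member, -0.32 e, is more positive than that at the transition state of the trimethylsiloxy member, -0.35 e, and the charge on C6 at the transition state of the trimethylsiloxy member, -0.22 e, and that at the transition state of the methoxymethyl member, -0.22 e, are about the same. That leaves O4, and here the charge on O4 at the transition state of the trimethylsiloxy member, -0.49 e, is more negative than that at the transition state of the methoxymethyl member, -0.44 e.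

Does the charge on O4 go along with the barrier in this pair?

In this pair the lower barrier in electronic energy above the reactant at its lowest located minimum at ωB97M-V/def2-TZVP//B3LYP-D3(BJ)/def2-SVP in the gas phase goes with the more negative charge on O4 at the transition state.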